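The hydrogen member: `C[C@@:4]12CC[C@@H:5]([CH:8]=[N:3]1)[N:1]=[N:9]2>>C[C:4]1=[N:3][CH:8]=[CH:5]CC1.[N:1]#[N:9]`. The ethylthio member: `CCS[C@H]1C[C@@:4]2(C)[N:3]=[CH:8][C@@H:5]1[N:1]=[N:9]2>>CCS[C@H]1C[C:4](C)=[N:3][CH:8]=[CH:5]1.[N:1]#[N:9]`. Taken from left to right as drawn, each of the two reactions is a retro-Diels-Alder loss of dinitrogen from the bridged adduct of an azine and an alkene or allene.

One group is changed: where the hydrogen member has a hydrogen on a ring carbon, the ethylthio member has an ethylthio group. The left-hand side of each reaction is one bridged molecule, in which C4 and C5 are linked by three bridges of two atoms each: N3 and C8, N9 and N1, and two ring carbons. The right-hand side is two separate molecules: dinitrogen, made of N1 and N9, and a six-membered ring made of C4, N3, C8, C5 and the two carbons of that last bridge. Two bonds break, C4-N9 and N1-C5. N9-N1 rises to a triple bond. C4-N3 rises to a double bond, and C5-C8 rises to a double bond too, while C8-N3 drops to a single bond. The carbon that bears the ethylthio group is not one of the atoms whose bonds change. On the left-hand side it is bonded to C5, next to an atom with changing bonds, and a ring methylene stands between it and C4. On the right-hand side it has the same two ring neighbours.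

One definition serves both members: right-hand side less left-hand side, taken between the separate, relaxed molecules of the two sides; the four numbers rest on the structures optimised at B3LYP-D3(BJ)/def2-SVP; gas phase and electronic energy are common to the four reaction energies; a difference of 1.0 kcal/mol or less is too close to call; above that, the lower reaction energy is the more negative or less positive one. Taken at B3LYP-D3(BJ)/def2-SVP, the reaction energy is -31.6 kcal/mol in the hydrogen member's case and -34.0 kcal/mol in the ethylthio member's: the ethylthio member is lower in reaction energy by 2.4 kcal/mol. The hydrogen member's reaction energy at ωB97M-V/def2-TZVP amounts to -34.3 kcal/mol, the ethylthio member's to -35.5 kcal/mol; the ethylthio member's reaction energy is the lower of the two, by 1.2 kcal/mol. The difference, the ethylthio member's reaction energy less the hydrogen member's, is itself a reaction energy: that of a formal exchange, the ethylthio member's reaction run forwards and the hydrogen member's run backwards. From B3LYP-D3(BJ)/def2-SVP to ωB97M-V/def2-TZVP, -2.7 kcal/mol is the shift of the hydrogen member's reaction energy and -1.5 kcal/mol that of the ethylthio member's; with its sign, the difference is -2.4 kcal/mol before and -1.2 kcal/mol after the change, 1.2 kcal/mol apart. For 416 counted pairs from 385 reactions of the class, the median sizes are 3.1 kcal/mol for the shift of a reaction energy and 0.2 kcal/mol for the change of a difference; in eight pairs out of ten the change stays at 0.5 kcal/mol or less; a lower member can be named at B3LYP-D3(BJ)/def2-SVP in 191 pairs: at ωB97M-V/def2-TZVP the same member is lower in 168, the other in none, and the call is too close in 23; this pair was itself counted for the class. In the case of one more pair from this class, carry the difference at B3LYP-D3(BJ)/def2-SVP over unchanged; eight times out of ten the difference at ωB97M-V/def2-TZVP lies within 0.5 kcal/mol of that; the ranking is kept in 168 of 191 ranked pairs; one reaction energy alone shifts by 3.1 kcal/mol in the median, at least double the 0.2 kcal/mol of a difference; the accuracy of either level is not what these counts test. For this pair the rule is off by 1.2 kcal/mol, a miss outside the 0.5 kcal/mol that covers eight pairs in ten; the ethylthio member stays the lower member, at B3LYP-D3(BJ)/def2-SVP and at ωB97M-V/def2-TZVP.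

How often such an estimate holds was counted on some computed cases of the class; for further cases it may hold less often.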